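Look at which groups sit on the reacting atoms in `C/[N:1]=[N:4]/[CH2:3][C:2](N)=O>>C[N:1]([N:4]=[CH2:3])[C:2](N)=O`. N1 carries a methyl group and is double-bonded to N4. N4 carries no hydrogen: its two neighbours are N1 and C3. C3 is a methylene with two hydrogens, and it links N4 to C2. C2 is the carbonyl carbon of a primary amide, with its oxygen and its amino group. The starting material is therefore an azo compound, with a methyl group on one nitrogen and a short amide side chain on the other.

A class means here the same pattern of bonds that form, break or change their order, between the same elements; its members are steps of two public data sets, computed anew.

Read from the two drawings, the step is a shift of the whole amide unit along the chain. C2 leaves C3 and lands on N1, passing over N4, and it carries its oxygen and its amino group along unchanged. The C3-C2 bond breaks and the C2-N1 bond forms in the same step. C3-N4 rises to a double bond and N4-N1 drops to a single bond. No hydrogen changes place, so the two structures are isomers. At the saddle point the reacting atoms C2, C3, N4 and N1 form a ring of four atoms. The product is a hydrazone of formaldehyde, with the new carbon-nitrogen double bond ending in the methylene at C3. N1 now bears three groups: the methyl group, N4 and the carbonyl carbon C2. C2 sits between two nitrogens, so the amide has become a urea.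

The geometries come from B3LYP-D3(BJ)/def2-SVP; the barriers, electronic energies in the gas phase, count from the minimum at the reactant end of the path. From B3LYP/def2-SVP to B3LYP-D3(BJ)/def2-SVP this step's barrier goes from 57.4 kcal/mol to 56.9 kcal/mol: by -0.5 kcal/mol. In its class, 30 steps computed alike, the same change comes to -0.5 kcal/mol in the median and to between -1.1 kcal/mol and +0.3 kcal/mol in eight of ten: this step lies inside that span. The class's median move, -0.5 kcal/mol, is small: what counts on a next step of this class computed alike is the allowance: the barrier at B3LYP/def2-SVP with the median added came within 0.8 kcal/mol of the barrier at B3LYP-D3(BJ)/def2-SVP in eight of ten or more of these steps. For this step too the sum came within the allowance: 56.9 kcal/mol, 0.0 kcal/mol from its barrier at B3LYP-D3(BJ)/def2-SVP; taken as it is, the barrier at B3LYP/def2-SVP misses that at B3LYP-D3(BJ)/def2-SVP by 0.5 kcal/mol; this step is one of the 30 steps counted.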